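`O=[N+]([O-])c1ccc(S[C:1]([O:9][CH2:3][CH:4]=[CH2:2])=[S:6])cc1>>O=[N+]([O-])c1ccc(S[C:1](=[O:9])[S:6][CH2:2][CH:4]=[CH2:3])cc1`

`COC(=O)c1ccc(S[C:1]([O:9][CH2:3][CH:4]=[CH2:2])=[S:6])cc1>>COC(=O)c1ccc(S[C:1](=[O:9])[S:6][CH2:2][CH:4]=[CH2:3])cc1`

As drawn, from left to right, either reaction is a [3,3] rearrangement of an O-allylic thiono compound to the S-allylic thiolo compound, drawn as one step.

One thing differs between the two structures: the group on the benzene ring para to sulfur, a nitro group in the 4-nitrophenyl member and a methoxycarbonyl group in the 4-(methoxycarbonyl)phenyl member. Everything else in the drawings is identical, labels included. Each reactant is an O-allyl S-aryl dithiocarbonate: the central carbon C1 carries S6 as a double-bonded thione sulfur, O9 as the oxygen holding the allyl chain, and a second, unlabelled sulfur holding the aryl ring. The allyl chain runs O9, C3, C4, C2, with C4 and C2 double-bonded at its terminal end.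

Note for later: the reacting atoms, in drawn order, are S6, C1, O9, C3, C4, C2, and the two ends of that chain meet. In both members S6-C2 forms and O9-C3 breaks. In the same step S6-C1 drops to a single bond, C1-O9 rises to a double bond, C4-C2 drops to a single bond and C3-C4 rises to a double bond.

The changed group sits further off: on no reacting atom and next to none. Between it and C1 stand the benzene ring and the unlabelled sulfur, and neither of these gains or loses a bond. Each product is an S-allyl S-aryl dithiocarbonate: C1 is a carbonyl carbon double-bonded to O9, with two sulfurs on it, and S6 holds the allyl chain through C2.

No structure is optimised anew in the solvent model: the geometries are the gas-phase ones; either member's barrier starts from the reactant at its lowest located minimum; the numbers compared are electronic energies at B3LYP-D3(BJ)/def2-SVP; two barriers that lie 1.0 kcal/mol or less apart count as too close to call. Each member's transition state is a boat; the chair paths are not compared here.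

In the gas phase one finds a barrier of 24.4 kcal/mol for the 4-nitrophenyl member and of 25.7 kcal/mol for the 4-(methoxycarbonyl)phenyl member, a gap of 1.3 kcal/mol with the 4-nitrophenyl member as the lower.

The 4-nitrophenyl member's barrier stands at 23.4 kcal/mol and the 4-(methoxycarbonyl)phenyl member's at 24.5 kcal/mol in a conductor-like polarizable continuum model of toluene: the two lie 1.1 kcal/mol apart, and the 4-nitrophenyl member has the lower barrier.

The barriers move by -1.0 kcal/mol for the 4-nitrophenyl member and by -1.2 kcal/mol for the 4-(methoxycarbonyl)phenyl member between the gas phase and the conductor-like model of toluene; taken as the 4-(methoxycarbonyl)phenyl member's barrier less the 4-nitrophenyl member's, the gap is +1.3 kcal/mol in the gas phase and +1.1 kcal/mol in the conductor-like model of toluene, a move of 0.2 kcal/mol.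

With 143 pairs of 121 reactions of this class counted, a single barrier moves by a median of 0.9 kcal/mol, the gap of a pair by a median of 0.3 kcal/mol, signs left aside; eight of ten gaps stay within 0.7 kcal/mol; the order that is called in the gas phase, in 79 pairs, stands in the conductor-like model of toluene in 72, is turned round in none and is too close to call in 7; the count takes in this pair too.

When a further pair of the class is taken up, the gap in the gas phase stands for the gap in the conductor-like model of toluene, give or take 0.7 kcal/mol in eight cases of ten; a barrier by itself moves by 0.9 kcal/mol in the median, at least twice as far as a gap (0.3 kcal/mol); what is counted is what the change of medium does to a pair's gap, not the error of the continuum model.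

This pair's gap moves by 0.2 kcal/mol, within the allowance of 0.7 kcal/mol; the 4-nitrophenyl member has the lower barrier in the gas phase and in the conductor-like model of toluene alike: the order holds.

How often such an estimate holds was counted on some computed cases of the class; for further cases it may hold less often.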